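Begin at the reactant end of the path, where every bond still stands as drawn on the left of this scheme: `C[C:1]1=[C:8](F)[CH2:5][C:9](=[O:2])[CH2:3]1>>C[C:1]([C:8](F)=[CH2:5])=[CH2:3].[C-:9]#[O+:2]`. The step drawn here, read from left to right, is a cheletropic loss of carbon monoxide from a cyclic ketone to a diene.

The reactant is `C[C:1]1=[C:8](F)[CH2:5][C:9](=[O:2])[CH2:3]1`, and it is best read atom by atom. Its ring runs from C1 through C8, C5, C9 and C3 and back to C1, which makes five ring atoms, all of them carbon. C9 is the carbonyl carbon, joined by a double bond to O2, and it carries no other group. On either side of C9 stands a methylene carbon, C5 on one side and C3 on the other. The remaining two ring atoms, C1 and C8, share the carbon-carbon double bond of the ring. C1 bears a methyl group and C8 bears a fluorine atom. The two methylene carbons are therefore different as drawn: C3 is attached to the methyl-bearing C1, and C5 is attached to the fluorine-bearing C8.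

On the right stand two molecules, the open-chain diene `C[C:1]([C:8](F)=[CH2:5])=[CH2:3]` and carbon monoxide, `[C-:9]#[O+:2]`. Two bonds break, C5-C9 and C3-C9, and these are the two ring bonds at the carbonyl carbon. C9 leaves with O2 as a molecule of two atoms, so the ring is gone and a chain of four carbons remains, running C3, C1, C8, C5. Within that chain, C5-C8 rises to a double bond, C1-C3 rises to a double bond, and C8-C1 drops to a single bond. C9-O2, a double bond in the ketone, is drawn as a triple bond in carbon monoxide, with a formal negative charge on C9 and a formal positive charge on O2. No two atoms that start apart end up bonded, as each change falls on a bond already present in the reactant. The methyl group stays on C1 and the fluorine atom stays on C8, and these are the two inner carbons of the diene, while C3 and C5 become its methylene ends.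

How far have the two breaking bonds come at the saddle point, and where does this step stand among its class?

How far a bond has come means the share that it has made of its change in Wiberg bond order between the path's two ends; energies are electronic, at B3LYP-D3(BJ)/def2-SVP, in the gas phase, counted from the minimum at the reactant end of the path. 54.4 kcal/mol is the barrier, +28.1 kcal/mol the reaction energy. The saddle point has C5-C9 at 2.14 Å (bond order 0.40) and C3-C9 at 2.07 Å (bond order 0.44). At the saddle point the two breaking bonds have come 56% of their way on the mean; its class, 333 steps computed alike, has a median of 58%, with eight of ten from 56% to 60%: this step lies at the lower edge of that span. Up to a reaction energy of +28.4 kcal/mol, their median, these steps make up the less uphill half, with saddle points at a median of 57%; the other half at 58%: in this class the two halves do not part clearly; this step is of the less uphill half. The 87 classes computed alike, cut in three by their median reaction energies: in the most downhill third (-107.9 kcal/mol to -31.5 kcal/mol) the classes' saddle points lie at a median of 27%, in the middle third at 39%, in the third at the uphill end (-9.5 kcal/mol to +39.7 kcal/mol) at 51%; this step's class, at +28.4 kcal/mol, is of the last third; for related steps textbooks know this direction, the more downhill the earlier the saddle point, as the Hammond postulate.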